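The question is which bonds change between the labelled atoms of this step, and what barrier the calculation gives for it. In `N#C[C:6](=[CH2:9])[CH-:2][N+:7]#[C:4]c1ccncc1>>N#C[C:6]1=[CH:2][N:7]=[C:4](c2ccncc2)[CH2:9]1`, a cyano group sits on C6, and a pyridine ring, joined through the carbon para to its nitrogen, sits on C4. As drawn, from left to right, this step is a 1,5-electrocyclisation of a C-vinyl nitrile ylide. The reactant `[CH2:9]=[C:6](C#N)[CH-:2][N+:7]#[C:4]c1ccncc1` is an open chain: the methylene end C9 is double-bonded to C6, and C6 is single-bonded to C2. C2 bears one hydrogen and the formal negative charge and is bonded to N7, which bears the formal positive charge and is triple-bonded to C4. One bond forms: C4-C9 joins the two ends of the chain. C6-C9 drops to a single bond and C2-C6 rises to a double bond, while C4-N7, drawn triple in the reactant, is drawn double in the product. The product `N#C[C:6]1=[CH:2][N:7]=[C:4](c2ccncc2)[CH2:9]1` has no formal charges and holds a new five-membered ring with one nitrogen in it, and C9 is now a ring methylene group bonded to C4 and C6.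

Gas phase, electronic energies, barriers from the reactant at its lowest located minimum; the geometries come from B3LYP-D3(BJ)/def2-SVP. At B3LYP-D3(BJ)/def2-SVP this step's barrier is 13.2 kcal/mol, at ωB97M-V/def2-TZVP 9.4 kcal/mol: a move by -3.8 kcal/mol. Computed alike, 145 steps of its class show a median move of -2.7 kcal/mol; eight of ten are found in the span from -3.6 kcal/mol to -2.0 kcal/mol: this step lies under the lower end of that span. For a next step computed alike, put the ωB97M-V/def2-TZVP barrier at the B3LYP-D3(BJ)/def2-SVP barrier plus the class's median, allowance 0.9 kcal/mol: no fewer than eight of ten counted steps lay within the allowance. This step's own barriers, 13.2 kcal/mol at B3LYP-D3(BJ)/def2-SVP and 9.4 kcal/mol at ωB97M-V/def2-TZVP, differ by 3.8 kcal/mol; the median puts the sum at 10.5 kcal/mol, a distance of 1.1 kcal/mol: outside the allowance. This step is not among the 145 steps counted.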